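`CC(=O)[CH:8]=[N+:3]=[N-:6].NC(=O)[CH:1]=[CH2:4]`

The bonds to make are C8-C1 and N6-C4, in this reaction as drawn: `CC(=O)[CH:8]=[N+:3]=[N-:6].NC(=O)[CH:1]=[CH2:4]>>CC(=O)[C@@H:8]1[N:3]=[N:6][CH2:4][C@H:1]1C(N)=O`.

As drawn, from left to right, this step is a 1,3-dipolar cycloaddition of a diazo compound to an alkene.

On the left stands the diazo compound. C8 carries one hydrogen and an acetyl group and is double-bonded to N3, which bears the positive formal charge; the terminal N6, double-bonded to N3, bears the negative one. Its partner is acrylamide: C1 carries one hydrogen and the carboxamide group, and C4 is the methylene end of the alkene. On the right stands a neutral five-membered ring of three carbons and two nitrogens, running C8, N3, N6, C4, C1 and back to C8, with a double bond between N3 and N6. No bond is lost outright as drawn. C8-N3 drops to a single bond, and C1-C4 drops to a single bond. The formal charges on N3 and N6 are gone. In the ring, C8 holds its hydrogen and the acetyl group, C1 holds its hydrogen and the carboxamide group, and C4 is the methylene between N6 and C1. C8 and C1 are both drawn as stereocentres, each with its configuration specified.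

By reaction energy is meant the difference between the separate, relaxed molecules of the two sides; electronic energies in the gas phase are used throughout; one set of geometries, optimised at B3LYP-D3(BJ)/def2-SVP, serves both levels.

The reaction energy of this step is -31.7 kcal/mol at B3LYP-D3(BJ)/def2-SVP, -36.4 kcal/mol at ωB97M-V/def2-TZVP: the reaction energy shifts by -4.7 kcal/mol.

Over 719 counted steps of this class, the median shift is -5.9 kcal/mol, with eight of ten between -7.4 kcal/mol and -4.4 kcal/mol; this step is among those counted and lies inside that span.

On a further step of the class, take 5.9 kcal/mol off the value at B3LYP-D3(BJ)/def2-SVP, and the result estimates that step's reaction energy at ωB97M-V/def2-TZVP; 1.5 kcal/mol is the margin (how far that span reaches from its median); it is the shift's spread that the margin measures: how near either level comes to the true value is another matter.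

Worked on this step, -31.7 kcal/mol less 5.9 kcal/mol makes -37.6 kcal/mol, where ωB97M-V/def2-TZVP gives -36.4 kcal/mol; the two values lie 1.2 kcal/mol apart, inside the margin.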